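`CCC[C:3]#[N+:5][CH-:7][C:10]1=[C:4]([CH3:8])CCC1>>CCC/[CH:3]=[N:5]/[CH:7]=[C:10]1/CCC[C:4]1=[CH2:8]`

`c1cc([C:3]#[N+:5][CH-:7][C:10]2=[C:4]([CH3:8])CCC2)ccn1>>c1cc(/[CH:3]=[N:5]/[CH:7]=[C:10]2/CCC[C:4]2=[CH2:8])ccn1`

The pair shown is made of two reactions of a single class: each time, from left to right as drawn, a [1,6] shift of hydrogen from a methyl group, cis to the dipole on the far carbon of the vinyl group, to the nitrile carbon of a C-vinyl nitrile ylide, giving a 2-azatriene.

The two reactions differ at one position: the group on C3 is a propyl chain in the propyl member and a 4-pyridyl ring in the 4-pyridyl member. The left-hand side of each reaction is a nitrile ylide, with the nitrile carbon C3 joined through N5 to C7, N5 carrying the positive formal charge and C7 the negative one. C7 is attached to C10 of a five-membered ring, and the neighbouring ring atom C4 bears the methyl carbon C8 with its hydrogen H8. The right-hand side of each reaction is an azatriene with no formal charges. In both members, the new bond C3-H8 forms and C8-H8 breaks. C8-C4 rises to a double bond, with C8 as a methylene end on the ring. C10-C7 rises to a double bond. C4-C10 drops to a single bond. The triple bond between the nitrile carbon and nitrogen is a double bond on the right-hand side. The varied group sits directly on C3 on both sides, and C3 is an atom whose bonds change. In the propyl member, C3 is bonded to the end carbon of the chain; in the 4-pyridyl member, to the ring carbon opposite the ring nitrogen.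

The four numbers rest on the structures optimised in the gas phase; a reaction energy is, for both members, the difference between the reactant and the product, each at its lowest located minimum, left-hand side subtracted from right-hand side; lower means further towards the negative; at 1.0 kcal/mol or less apart, two reaction energies are too close to call; only the medium changes; the reaction energies stay electronic and at B3LYP-D3(BJ)/def2-SVP.

In the gas phase the reaction energy of the propyl member is -20.0 kcal/mol and that of the 4-pyridyl member -22.0 kcal/mol: a difference of 2.0 kcal/mol, and the 4-pyridyl member lies lower.

The propyl member's reaction energy in a conductor-like polarizable continuum model of acetonitrile amounts to -19.9 kcal/mol, the 4-pyridyl member's to -22.0 kcal/mol: a difference of 2.1 kcal/mol, and the 4-pyridyl member lies lower.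

Run the 4-pyridyl member's reaction forwards and the propyl member's backwards, on paper: the energy of that exchange is the 4-pyridyl member's reaction energy less the propyl member's.

The propyl member's reaction energy shifts by +0.1 kcal/mol between the gas phase and the conductor-like model of acetonitrile; the 4-pyridyl member's shifts by 0.0 kcal/mol; that takes the difference from -2.0 kcal/mol to -2.1 kcal/mol: a change of 0.1 kcal/mol.

For 123 counted pairs from 113 reactions of the class, 0.3 kcal/mol is the median size of a difference's change, 0.3 kcal/mol that of a reaction energy's shift; in eight pairs out of ten the change is 0.7 kcal/mol or less; for the 88 pairs that can be ranked in the gas phase, the ranking in the conductor-like model of acetonitrile is the same in 78, reversed in none and too close to call in 10; the pairs counted for the class include this pair.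

For one more pair from the class, carry the difference in the gas phase over unchanged; eight times out of ten the difference in the conductor-like model of acetonitrile lies within 0.7 kcal/mol of that; the lower member stays the lower in 78 of 88 pairs that can be ranked; in this class one reaction energy alone shifts no more than a difference changes: 0.3 kcal/mol against 0.3 kcal/mol in the median; agreement between the two settings is counted; the accuracy of the continuum model is a separate matter.

This pair's own difference changes by 0.1 kcal/mol between the two settings, within the rule's 0.7 kcal/mol; the ranking is the same both times: the 4-pyridyl member lies lower in the gas phase and in the conductor-like model of acetonitrile.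

How often such an estimate holds was counted on some computed cases of the class; for further cases it may hold less often.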